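Start with what the drawing settles before any energy enters. In `CCO[C:8](OCC)=[C:9]=O.C[C:4]#[CH:2]>>CCO[C:8]1(OCC)[C:9](=O)[CH:2]=[C:4]1C` the terminal ketene carbon C8 carries two ethoxy groups, each bonded through its oxygen, and the central carbon C9 carries the carbonyl oxygen. The second member starts from `N#CC[C:8](CC#N)=[C:9]=O`, where C8 carries two cyanomethyl groups instead, each bonded through a methylene carbon. The partner in both is the alkyne `C[C:4]#[CH:2]`, with the methyl group on C4 and hydrogen on C2. The drawing asks for two new bonds, C8-C4 and C9-C2, while C8-C9 drops to a single bond and C2-C4 drops to a double bond. The groups that differ sit on C8, an atom that gains a bond.

What should that one change do to the barrier? The forecaster pictured C2 attacking C9 with negative character gathering toward C8. It thought the ethoxy groups would push lone-pair density into the ketene and make C9 a poorer electrophile. It reasoned that their lone pairs would also destabilize the transition state at C8. The cyanomethyl groups were expected to leave the ketene electron-poor and to help accommodate the negative character at C8. The forecaster concluded that the cyanomethyl member would have the lower barrier, by a definite gap.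

Unless something else is named, an energy here is an electronic energy at ωB97M-V/def2-TZVP on geometries from B3LYP-D3(BJ)/def2-SVP in the gas phase, and a barrier is counted from the separated molecules. The blind forecast that the cyanomethyl member would have the lower barrier does not hold: the barrier in electronic energy above the separated molecules at ωB97M-V/def2-TZVP//B3LYP-D3(BJ)/def2-SVP in the gas phase for the cyanomethyl member, 23.7 kcal/mol, is higher than that for the ethoxy member, 12.2 kcal/mol. On the size of the gap, the blind forecast of 5.0 kcal/mol for the gap by which the cyanomethyl member would lie below the other, both barriers taken in electronic energy above the separated molecules at ωB97M-V/def2-TZVP//B3LYP-D3(BJ)/def2-SVP in the gas phase, came out 16.5 kcal/mol too large. From one member to the other, the barrier in electronic energy above the separated molecules at ωB97M-V/def2-TZVP//B3LYP-D3(BJ)/def2-SVP in the gas phase of the cyanomethyl member lies 11.5 kcal/mol above that of the ethoxy member. Does the order hang on the method? The barrier in electronic energy above the separated molecules at B3LYP-D3(BJ)/def2-SVP in the gas phase for the ethoxy member, 6.5 kcal/mol, is lower than that for the cyanomethyl member, 16.7 kcal/mol.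

What has to be known next is the state of each bond at the saddle point, starting with the bond that closes on the substituted carbon. By bond order is meant the Wiberg bond order in the IAO basis, at B3LYP-D3(BJ)/def2-SVP. For C8-C4, the share of its change in bond order that C8-C4 has made at the transition state of the ethoxy member, 8%, is smaller than that at the transition state of the cyanomethyl member, 21%. For C9-C2, the share of its change in bond order that C9-C2 has made at the transition state of the ethoxy member, 34%, is smaller than that at the transition state of the cyanomethyl member, 66%.

Which bond stands further along inside each member? At the transition state of the ethoxy member, C9-C2 is further along than C8-C4, and C9-C2 is further along than C8-C4 at the transition state of the cyanomethyl member. How evenly do the two bonds change? The synchronicity at the transition state of the cyanomethyl member, 0.49, is larger than that at the transition state of the ethoxy member, 0.37. Where on the path does each saddle point stand? The transition state of the ethoxy member is early, and the transition state of the cyanomethyl member is central. And where does each step end? The reaction energy in electronic energy between the separate, relaxed molecules of the two sides at ωB97M-V/def2-TZVP//B3LYP-D3(BJ)/def2-SVP in the gas phase for the ethoxy member, -59.9 kcal/mol, is lower than that for the cyanomethyl member, -47.8 kcal/mol.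

One quantity remains to check, the two forming bonds taken as a pair: the mean share of their change in bond order that the two forming bonds have made at the transition state of the cyanomethyl member, 44%, is larger than that at the transition state of the ethoxy member, 21%. Does that mean share go along with the barrier in this pair?

In this pair the lower barrier in electronic energy above the separated molecules at ωB97M-V/def2-TZVP//B3LYP-D3(BJ)/def2-SVP in the gas phase goes with the smaller mean share of their change in bond order that the two forming bonds have made at the transition state.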